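Which bonds have to be made and broken in `FC(F)(F)[C:4]([CH:7]=[CH2:8])=[O:2].C1C[CH:5]=[CH:1]O1>>FC(F)(F)[C:4]1=[CH:7][CH2:8][C@@H:1]2OCC[C@@H:5]2[O:2]1`: C8-C1, O2-C5, and what else?

The step drawn here, read from left to right, is a hetero-Diels-Alder reaction of a heterodiene with an alkene.

What are the two molecules on the left? The heterodiene is `[CH2:8]=[CH:7][C:4](=[O:2])C(F)(F)F`, a ketone whose carbonyl carbon C4 bears a trifluoromethyl group and a vinyl group. Its reacting chain runs O2, C4, C7, C8, and C8 is a methylene end. The alkene is `[CH:5]1=[CH:1]OCC1`, a dihydrofuran: a five-membered ring with one oxygen and a double bond between C1 and C5. C1 bears the ring oxygen, and C5 bears a ring methylene group.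

Now the new bonds. C8-C1 forms, joining the methylene end of the chain to the alkene carbon that bears oxygen. O2-C5 forms, joining the carbonyl oxygen to the other alkene carbon.

And what is gone? No pair of bonded atoms comes apart; what you lose are double bonds. C4-O2 drops to a single bond, C8-C7 drops to a single bond, and C1-C5 drops to a single bond, while C7-C4 rises to a double bond.

What stands on the right? One molecule, `FC(F)(F)[C:4]1=[CH:7][CH2:8][C@@H:1]2OCC[C@@H:5]2[O:2]1`, with a new six-membered ring of O2, C4, C7, C8, C1 and C5, fused to the five-membered ring at C1-C5. C1 and C5 each carry one hydrogen and are drawn as stereocentres.

The two reaction energies told here are taken between the separate, relaxed molecules of the two sides, as the product side's energy less the reactant side's; everything here is at B3LYP-D3(BJ)/def2-SVP in the gas phase, the geometries and harmonic frequencies too; throughout this class two molecules become one; 298.15 K, every species an ideal gas at 1 atm.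

In electronic energy the reaction energy is -34.9 kcal/mol, in free energy -15.9 kcal/mol: this step's correction comes to +19.0 kcal/mol.

+15.5 kcal/mol is the entropy term by itself: two freely moving molecules have become one, which trades translation and rotation for vibration; the remaining +3.5 kcal/mol of the correction comes from zero-point energy and thermal enthalpy.

Over 22,021 computed steps of every class in which two molecules become one (up to 28 non-hydrogen atoms), around a median of +18.1 kcal/mol, four in five of the corrections lie from +16.1 kcal/mol to +19.7 kcal/mol; so a step of no known class is estimated by its electronic reaction energy plus 18.1 kcal/mol, with 2.0 kcal/mol as the margin. That margin comes from the classes counted, most of them cycloadditions, and does not hold for every class: many steps that join two molecules add only about 15 kcal/mol.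

In this class by itself 174 steps are counted: a median correction of +19.1 kcal/mol, with four in five from +18.3 kcal/mol to +19.8 kcal/mol; the step told here stands inside that range.

The class's rule gives a further step's reaction energy in free energy as its electronic reaction energy plus 19.1 kcal/mol, give or take 0.8 kcal/mol (how far that range reaches from its median); the two margins come from how far the corrections scatter; the error of the level itself is in neither.

The coarser rule, worked on this step, gives -16.8 kcal/mol where the calculation has -15.9 kcal/mol: 0.9 kcal/mol apart, inside the coarser rule's margin of 2.0 kcal/mol.

Worked with the class's median, -34.9 kcal/mol plus 19.1 kcal/mol comes to -15.8 kcal/mol, 0.1 kcal/mol from the computed -15.9 kcal/mol, inside the class's margin of 0.8 kcal/mol; of the two the class's rule lands nearer.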